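In `C/[CH:5]=[CH:8]/OC(F)(F)F.C[C:7](=[O:6])[O:2][OH:10]>>C[C@H:5]1[C@H:8](OC(F)(F)F)[O:10]1.C[C:7]([OH:6])=[O:2]`, the alkene carries a methyl group on C5 and, on C8, an oxygen that bears the trifluoromethyl group. In the peracid, the terminal oxygen O10 holds H10 and is bonded to O2, and O2 sits on C7, which also carries the carbonyl oxygen O6. The step drawn here, read from left to right, is an epoxidation of an alkene by a peracid (the Prilezhaev reaction). Read from the drawing, C5-O10 and C8-O10 form, H10-O6 forms, and O10-H10 and O10-O2 break, all in the same step. C5-C8 drops to a single bond, O2-C7 rises to a double bond and C7-O6 drops to a single bond. The organic product `C[C@@H]1O[C@H]1OC(F)(F)F` holds a three-membered ring of two carbons and one oxygen, and the other product is the acid `CC(=O)O`. How high is the barrier of this step? And how many numbers can one saddle point carry, once the kind of energy, the method and the surroundings are varied?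

To start with a reference, the level is ωB97M-V/def2-TZVP//B3LYP-D3(BJ)/def2-SVP in the gas phase, the energies are given in electronic energy and a barrier is counted from the separated molecules, unless something else is named. For this saddle point the calculation gives a 24.5 kcal/mol barrier above the separated molecules, in electronic energy at ωB97M-V/def2-TZVP//B3LYP-D3(BJ)/def2-SVP in the gas phase. The kind of energy is the first thing to vary. With the zero-point term included, the step has a 24.2 kcal/mol barrier above the separated molecules, in electronic energy with zero-point energy at ωB97M-V/def2-TZVP//B3LYP-D3(BJ)/def2-SVP in the gas phase. Enthalpy brings a 24.1 kcal/mol barrier above the separated molecules, in enthalpy at ωB97M-V/def2-TZVP//B3LYP-D3(BJ)/def2-SVP in the gas phase. Free energy then brings a 35.6 kcal/mol barrier above the separated molecules, in free energy (harmonic, 1 atm) at ωB97M-V/def2-TZVP//B3LYP-D3(BJ)/def2-SVP in the gas phase. A separate treatment of the low modes leads to a 36.9 kcal/mol barrier above the separated molecules, in free energy (low modes after Grimme, 1 atm) at ωB97M-V/def2-TZVP//B3LYP-D3(BJ)/def2-SVP in the gas phase.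

The standard state of a free energy is the reference at which every species is taken to stand; for dissolved species that reference is a fixed concentration, for gases a fixed pressure. On the concentration reference the step has a 33.7 kcal/mol barrier above the separated molecules, in free energy (harmonic, 1 M) at ωB97M-V/def2-TZVP//B3LYP-D3(BJ)/def2-SVP in the gas phase. The same reference with the low modes treated separately brings a 35.0 kcal/mol barrier above the separated molecules, in free energy (low modes after Grimme, 1 M) at ωB97M-V/def2-TZVP//B3LYP-D3(BJ)/def2-SVP in the gas phase.

What happens when the structures stay fixed and only the method of the energy is exchanged? In the calculation, on the geometries optimised at B3LYP-D3(BJ)/def2-SVP, the saddle point's and those of the minima on both sides, the barrier in electronic energy above the separated molecules in the gas phase comes to 12.5 kcal/mol at B3LYP-D3(BJ)/def2-SVP, 15.0 kcal/mol at B3LYP-D3(BJ)/def2-TZVP, 26.4 kcal/mol at M06-2X/6-311+G(d,p), 22.7 kcal/mol at ωB97X-D/def2-SVP and 24.5 kcal/mol at ωB97M-V/def2-TZVP.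

The last change is a continuum around the molecules. For acetonitrile, the barrier, counted from the separated molecules, falls by 2.2 kcal/mol on the way from the gas phase into a conductor-like polarizable continuum model of acetonitrile, at B3LYP-D3(BJ)/def2-SVP, in electronic energy. With the second model of the same solvent, the barrier, counted from the separated molecules, falls by 1.2 kcal/mol on the way from the gas phase into the SMD (solvation model based on density) continuum model of acetonitrile, at B3LYP-D3(BJ)/def2-SVP, in electronic energy. For toluene, the barrier, counted from the separated molecules, moves by 0.1 kcal/mol on the way from the gas phase into the SMD (solvation model based on density) continuum model of toluene, at B3LYP-D3(BJ)/def2-SVP, in electronic energy: the two values count as about the same.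

Where does the step lead? The step has a reaction energy that comes to -55.5 kcal/mol between the minima at the two ends of the path, in electronic energy at ωB97M-V/def2-TZVP//B3LYP-D3(BJ)/def2-SVP in the gas phase. It also has a reaction energy that comes to -54.1 kcal/mol between the minima at the two ends of the path, in electronic energy at B3LYP-D3(BJ)/def2-SVP in the gas phase.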